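The reactant, `CC[C@@H:1]1[CH:6]=[CH:8][CH2:7]1`, carries a single substituent: an ethyl group on C1. C1 also bears one hydrogen, and as drawn it is the one stereocentre of the molecule. The two ring neighbours of C1 are C6 and C7. C6 and C8 each bear one hydrogen and are joined by the double bond of the ring. C7 is a methylene carbon with two hydrogens, and it links C8 back to C1. The ring therefore holds four carbon atoms, in the sequence C1, C6, C8, C7. Three of these four atoms carry hydrogens alone.

What stands on the other side of the arrow? The product, `CC/[CH:1]=[CH:6]/[CH:8]=[CH2:7]`, is an open chain of six carbon atoms with no ring. The ethyl group is still on C1, and the chain runs on through C6 and C8 to C7, which is now a methylene end. As drawn, the chain has two double bonds, one between C1 and C6 and one between C8 and C7. C1 bears one hydrogen here as well, and it is a stereocentre no more.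

What kind of step joins these two structures?

As drawn, from left to right, this step is an electrocyclic ring opening of a cyclobutene.

Which bonds must change to turn the one drawing into the other? Comparing the two structures atom by atom settles it. C1-C7 breaks, and the ring is gone with it. C1-C6 rises to a double bond. C8-C7 rises to a double bond. C6-C8 drops to a single bond. One bond breaks and none forms, so one molecule goes in and one comes out. All four bonds of the ring are involved, and the bonds of the ethyl group stay as drawn.

Where does the substituent stand relative to these changes? The ethyl group sits on C1, which is an end of the breaking bond C1-C7 and also an end of C1-C6. The other end of the breaking bond, C7, carries two hydrogens. C6 and C8, in the middle of the reacting atoms, carry one hydrogen each. In the product, C1 and C7 stand at the two ends of the stretch of four reacting carbons, with the ethyl group at C1 and the methylene end at C7.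

A bond's progress is the share made of its change in Wiberg bond order from end to end of the path; the energies, electronic, in the gas phase, at B3LYP-D3(BJ)/def2-SVP, count from the minimum at the reactant end of the path. 33.2 kcal/mol up to the saddle point, -10.0 kcal/mol from end to end of the path. The saddle point in numbers: C1-C7 2.16 Å (bond order 0.60).

At the saddle point the breaking bond has come 43% of its way; its class, 210 steps computed alike, has a median of 45%, with eight of ten from 41% to 49%: this step lies inside that span. Cut in two at their median reaction energy, -9.5 kcal/mol, these steps part so: the more downhill half has its saddle points at a median of 46%, the other half at 43%: 3 points apart, the more downhill half the further along, but step by step no tie bears it out (a correlation of +0.08 between reaction energy and progress): in this class the two halves do not part clearly; this step is of the more downhill half. From class to class: of the 87 classes computed alike, the third whose median reaction energies are the most downhill (-107.9 kcal/mol to -31.5 kcal/mol) has its classes' saddle points at a median of 27%, the middle third 39%, the third at the uphill end (-9.5 kcal/mol to +39.7 kcal/mol) 51%; this step's class, at -9.5 kcal/mol, is of the last third; for related steps textbooks know this direction, the more downhill the earlier the saddle point, as the Hammond postulate; inside this step's own class, as said, the halves do not show it. In this step's class the bonds have come within 4 points of the class's median in eight of ten or more of the steps: so much to allow for on a next step of the class.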